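Notes to self, reading the drawing. The azimine `COC(=O)C[N-:2]/[N+:5](C)=[N:3]/C` has three nitrogens in a row: N2 at one end carries the formal minus charge and a methylene that links it to a methyl ester group, N5 in the middle carries the formal plus charge and a methyl group, and N3 at the other end carries a methyl group and is drawn double to N5. The alkene `C[CH:6]=[CH2:8]` has a methyl group and one hydrogen on C6, and C8 is its methylene end. Written as one line, the step is `COC(=O)C[N-:2]/[N+:5](C)=[N:3]/C.C[CH:6]=[CH2:8]>>COC(=O)C[N:2]1[N:5](C)[N:3](C)[C@H:6](C)[CH2:8]1`. As drawn, from left to right, this step is a 1,3-dipolar cycloaddition of an azimine to an alkene.

Two bonds form, each joining an end of the azimine to an end of the alkene: N3-C6 links the two methyl-bearing atoms, and N2-C8 links the nitrogen with the ester arm to the methylene end. N3-N5 drops to a single bond. C6-C8 drops to a single bond. New in the product `COC(=O)C[N:2]1[N:5](C)[N:3](C)[C@H:6](C)[CH2:8]1` is a five-membered ring of N2, N5, N3, C6 and C8, all joined by single bonds and with no formal charge on any of them. N2 now bears the ester arm and two ring bonds, and C6 is a drawn stereocentre with its methyl group and hydrogen.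

B3LYP-D3(BJ)/def2-SVP for energies, geometries and harmonic frequencies alike, ideal gases at 298.15 K and 1 atm each; in this class two molecules meet at the saddle point, and barriers count from the separated molecules. To reach a free energy of activation the electronic barrier is corrected for zero-point energy, for thermal enthalpy and, through minus the temperature times its change, for entropy. In free energy the barrier of this step reads 33.9 kcal/mol, in electronic energy 19.8 kcal/mol: they differ by the correction, +14.1 kcal/mol. The entropy term alone comes to +13.4 kcal/mol: at the saddle point two molecules move as one unit, and free motion has turned into vibration. Among 198 steps of this class the correction runs from +14.1 kcal/mol to +16.4 kcal/mol in four cases of five, with +15.4 kcal/mol as its median; the step told here lies at the lower end of that range. On a further step of the class add 15.4 kcal/mol to the electronic barrier and keep a margin of 1.3 kcal/mol: that held in at least four of five counted steps. For this step the sum is 35.2 kcal/mol, the computed barrier 33.9 kcal/mol: a gap of 1.3 kcal/mol, inside the margin.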